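`C[Si](C)(C)O[C:8]1=[CH:3][C@H:6](C)[O:2]1`

Four bonds are at stake in this step: O2-C6, O2-C8, C3-C6 and C8-C3, in `C[Si](C)(C)O[C:8]1=[CH:3][C@H:6](C)[O:2]1>>C[Si](C)(C)O[C:8](/[CH:3]=[CH:6]/C)=[O:2]`. O2-C6 breaks, and the ring opens there. O2-C8 rises to a double bond, which gives the carbonyl of the silyl ester. C3-C6 rises to a double bond, and C8-C3 drops to a single bond. As drawn, the reactant holds a four-membered ring with one oxygen in it, with the trimethylsilyloxy group on C8 and the methyl group on C6. The product is an open chain, with that methyl group at the end of the new carbon-carbon double bond. As drawn, from left to right, this step is a four-electron ring opening of a 2H-oxete.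

A synthetic chemist reading a paper meets a barrier as a barrier at some stated level, and this step can be read at several. The saddle point and the minima on both sides were optimised at B3LYP-D3(BJ)/def2-SVP, and every other level here is a single point on those structures. How high is the barrier at the geometry's own level? What does each single point give for it? What does each give for the reaction energy? And how far does each barrier stand from the one at the geometry's own level?

Unless something else is named, an energy here is an electronic energy at B3LYP-D3(BJ)/def2-SVP in the gas phase, and a barrier is counted from the reactant at its lowest located minimum. For the ring opening, the calculation gives an 18.4 kcal/mol barrier in electronic energy above the reactant at its lowest located minimum at B3LYP-D3(BJ)/def2-SVP in the gas phase. The opening single point comes to a 24.6 kcal/mol barrier in electronic energy above the reactant at its lowest located minimum at M06-2X/6-31G(d)//B3LYP-D3(BJ)/def2-SVP in the gas phase. A second basis set with the same method brings a 23.2 kcal/mol barrier in electronic energy above the reactant at its lowest located minimum at M06-2X/6-311+G(d,p)//B3LYP-D3(BJ)/def2-SVP in the gas phase. The remaining single point, with another method and another basis set, yields a 21.1 kcal/mol barrier in electronic energy above the reactant at its lowest located minimum at ωB97X-D/def2-TZVP//B3LYP-D3(BJ)/def2-SVP in the gas phase.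

Now the step as a whole, from the ring to the open ester. The starting figure is a reaction energy in electronic energy between the separate, relaxed molecules of the two sides at B3LYP-D3(BJ)/def2-SVP in the gas phase that comes to -40.3 kcal/mol. Next in the same order stands a reaction energy in electronic energy between the separate, relaxed molecules of the two sides at M06-2X/6-31G(d)//B3LYP-D3(BJ)/def2-SVP in the gas phase that comes to -36.7 kcal/mol. The second basis set gives a reaction energy in electronic energy between the separate, relaxed molecules of the two sides at M06-2X/6-311+G(d,p)//B3LYP-D3(BJ)/def2-SVP in the gas phase that comes to -37.8 kcal/mol. The remaining single point gives a reaction energy in electronic energy between the separate, relaxed molecules of the two sides at ωB97X-D/def2-TZVP//B3LYP-D3(BJ)/def2-SVP in the gas phase that comes to -37.5 kcal/mol.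

Back to the barrier, and to the distance of each single point from the geometry's own level, in the same order. For the opening single point, set against B3LYP-D3(BJ)/def2-SVP, M06-2X/6-31G(d)//B3LYP-D3(BJ)/def2-SVP raises the barrier, counted from the reactant at its lowest located minimum, by 6.2 kcal/mol, both in electronic energy in the gas phase. For the second basis set, set against B3LYP-D3(BJ)/def2-SVP, M06-2X/6-311+G(d,p)//B3LYP-D3(BJ)/def2-SVP raises the barrier, counted from the reactant at its lowest located minimum, by 4.8 kcal/mol, both in electronic energy in the gas phase. For the remaining single point, set against B3LYP-D3(BJ)/def2-SVP, ωB97X-D/def2-TZVP//B3LYP-D3(BJ)/def2-SVP raises the barrier, counted from the reactant at its lowest located minimum, by 2.6 kcal/mol, both in electronic energy in the gas phase.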